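The reactant side holds two molecules: an aryl azide, whose chain of three nitrogen atoms hangs on a benzene ring with fluorine at the para position, and an allyl methyl ether with a terminal double bond. The whole change is `Fc1ccc([N:1]=[N+:3]=[N-:4])cc1.COC[CH:8]=[CH2:5]>>COC[C@@H:8]1[N:1](c2ccc(F)cc2)[N:3]=[N:4][CH2:5]1`. As drawn, N1-C8 forms and N4-C5 forms, and a five-membered ring closes. In the naming used from here on, partner A is `[N-:4]=[N+:3]=[N:1]c1ccc(F)cc1`, which bears N1, N3 and N4, and partner B is `[CH2:5]=[CH:8]COC`, which bears C5 and C8. In the calculation, the reactant end of the path is one complex in which the two partners lie side by side.

In the order reactant end of the path, transition state, product end, the bonds that change have these Wiberg orders (IAO basis, at B3LYP-D3(BJ)/def2-SVP): N1-C8 0.00, 0.30, 0.96; N4-C5 0.00, 0.40, 1.00; N1-N3 1.50, 1.40, 1.15; C8-C5 1.98, 1.54, 0.99; N4-N3 2.31, 2.06, 1.80.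

The transition state has a single imaginary frequency of 362i cm-1; of the stretching of the two forming bonds in that mode N4-C5 makes up the largest share, 66%. N4 is the terminal nitrogen of the azide chain and C5 the terminal methylene carbon of the alkene. The azide chain of partner A and the double bond of partner B both leave their resting shapes on the way to the five-atom ring of reacting atoms, and to reach its shape at the transition state partner A needs 21.6 kcal/mol of electronic energy and partner B 8.6 kcal/mol at B3LYP-D3(BJ)/def2-SVP in the gas phase: the larger part of the distortion is partner A's. Against that cost the computed structure sets an electronic interaction energy of -19.2 kcal/mol between the two distorted partners at the transition state at B3LYP-D3(BJ)/def2-SVP in the gas phase.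

In e, and once more in the order reactant end of the path, transition state, product end, the labelled atoms bear these IAO charges, at B3LYP-D3(BJ)/def2-SVP: N1 -0.26, -0.18, -0.07; N3 0.33, 0.17, -0.03; N4 -0.17, -0.16, -0.18; C8 -0.12, -0.08, -0.04; C5 -0.28, -0.29, -0.18.

N3 is the central nitrogen of the azide chain, drawn with a formal positive charge between N1 and N4, and the largest shift toward negative charge among the labelled atoms on the way to the transition state is N3's: 0.16 e. For the ether that carries the C8-C5 double bond, partner B as a whole bears a net charge of +0.10 e at the transition state: it has given up that much negative charge to the other partner. The Wiberg orders of an atom's own changing bonds, summed at the reactant end of the path, then at the transition state, then at the product end: N3 (N1-N3 and N4-N3): 3.81, 3.46, 2.95, with a value at the transition state that is neither its lowest nor its highest by as much as 0.10. For the ring closure at N1-C8 and N4-C5 the calculation gives a barrier in electronic energy above the separated molecules at ωB97M-V/def2-TZVP//B3LYP-D3(BJ)/def2-SVP in the gas phase that comes to 18.1 kcal/mol.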